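The first partner, `O=[C:7]1CC[CH:9]1[OH:6]`, is a four-membered carbon ring. One ring atom, C7, is a carbonyl carbon, and its ring neighbour C9 bears a hydroxyl group, O6 with its hydrogen H6. The second partner, `[CH2:4]=[N:2]N`, is built from a methylene carbon C4 doubly bonded to N2, and N2 in turn carries an amino group. The product `[CH3:4][N:2](N)[C:7](=O)CC[CH:9]=[O:6]` is an open chain. In it N2 is attached to the carbonyl carbon C7, C4 has become a methyl group on N2, and C9 ends the chain as an aldehyde carbon. With labels the step is written `O=[C:7]1CC[CH:9]1[OH:6].N[N:2]=[CH2:4]>>N[N:2]([C:7](=O)CC[CH:9]=[O:6])[CH3:4]`.

Reading the two sides against each other gives the bonds that change. N2-C7 forms and C4-H6 forms. O6-H6 breaks and the ring bond C7-C9 breaks. C9-O6 rises to a double bond, and C4-N2 drops to a single bond. The reacting atoms H6, O6, C9, C7, N2 and C4 form a ring of six atoms at the transition state.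

From the structures alone a forecaster expected the following. The forecaster reasoned that the ring bond could not give way cleanly to leave a bare carbanion, so the hydrogen on O6 should already be moving to C4 when the ring opens. It therefore expected the hydrogen transfer to run before the carbon-carbon cleavage, with the cleavage as the closing event. The forecaster inferred that a heavy-atom change trailing the hydrogen would put the single saddle point late, with a product-like geometry. It also expected the descent to show a second distinct phase of bond breaking, so that the path would run in two stages. On the height, the forecaster thought that a neutral addition by an imine nitrogen coupled to a hydrogen shift should be costly, but that ring opening and the cyclic arrangement would ease it.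

The path can now be followed from the reactant end. Two conventions apply throughout: barriers are counted from the complex of the two partners; unless something else is named they are given in electronic energy, in the gas phase, at B3LYP-D3(BJ)/def2-SVP; charges are IAO charges and bond orders are Wiberg bond orders in the IAO basis. At the start of the stretch the thing to look at is the distance between N2 and C7, set against the hydroxyl hydrogen and the ring bond: at 1% of the stretch of the path in which the bonds change the electronic energy at B3LYP-D3(BJ)/def2-SVP in the gas phase is 24.2 kcal/mol above the complex of the two partners, with C4-H6 at 2.94 Å (bond order 0.00), N2-C7 at 1.93 Å (0.34), O6-H6 at 0.96 Å (0.86), C7-C9 at 1.62 Å (0.85).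

What to ask next is the sequence of the four bonds. In the calculation, along the path C7-C9 lags behind N2-C7, and along the path O6-H6 lags behind C7-C9. The two bonds to H6 are coupled: along the path C4-H6 and O6-H6 change together. On the sequence of hydrogen shift and ring opening, the blind forecast that C4-H6 would change before C7-C9 along the path does not hold: along the path C7-C9 changes before C4-H6.

Where does the top of the climb lie? The computed answer is that the transition state comes at 62% of the stretch of the path in which the bonds change. The blind forecast that the transition state would be late does not hold: judged by how far the bond changes have come, the transition state is early. As for the shape of the profile, the forecast that the path would run in two stages does not hold: the path has a single stage.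

The height of the saddle point is a barrier in electronic energy above the complex of the two partners at B3LYP-D3(BJ)/def2-SVP in the gas phase that comes to 41.6 kcal/mol. A single-point evaluation on the same geometry yields a barrier in electronic energy above the complex of the two partners at ωB97M-V/def2-TZVP//B3LYP-D3(BJ)/def2-SVP in the gas phase that comes to 48.8 kcal/mol. Concerning the height, the blind forecast of 36.0 kcal/mol for the barrier in electronic energy above the complex of the two partners at B3LYP-D3(BJ)/def2-SVP in the gas phase was 5.6 kcal/mol too low.

What remains is the product end, where H6 and the opened ring are the atoms to inspect: at 100% of the stretch of the path in which the bonds change the electronic energy at B3LYP-D3(BJ)/def2-SVP in the gas phase is 12.0 kcal/mol below the complex of the two partners, with C4-H6 at 1.11 Å (bond order 0.90), N2-C7 at 1.39 Å (1.16), O6-H6 at 1.84 Å (0.04), C7-C9 at 2.32 Å (0.05).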